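`C[N:1]1[C:4](=[O:10])[C:9](=[O:7])[CH:8]=[C:6]1c1ccc(-c2ccoc2)cc1`

The bonds to account for are N1-C4 and C4-C9, both present on the left and both gone on the right of the reaction as drawn: `C[N:1]1[C:4](=[O:10])[C:9](=[O:7])[CH:8]=[C:6]1c1ccc(-c2ccoc2)cc1>>C/[N:1]=[C:6](\c1ccc(-c2ccoc2)cc1)[CH:8]=[C:9]=[O:7].[C-:4]#[O+:10]`. The step drawn here, read from left to right, is a loss of carbon monoxide from a pyrrole-2,3-dione to an imidoylketene. The product side holds two molecules, and every bond in them joins atoms that are already joined on the left. The reactant, `C[N:1]1[C:4](=[O:10])[C:9](=[O:7])[CH:8]=[C:6]1c1ccc(-c2ccoc2)cc1`, is a five-membered ring of one nitrogen and four carbons. N1 carries a methyl group and is bonded within the ring to C4 and C6. C4 and C9 are neighbouring ring carbons, and each is a carbonyl carbon, with O10 on C4 and O7 on C9. C8 carries one hydrogen and is double-bonded to C6. C6 bears a phenyl ring, and that phenyl ring has a furan ring at its para position. The organic product, `C/[N:1]=[C:6](/[CH:8]=[C:9]=[O:7])c1ccc(-c2ccoc2)cc1`, is an open chain that runs from the methyl group on N1 through C6 and C8 to C9 and ends at O7. The other product, `[C-:4]#[O+:10]`, consists of C4 and O10 alone, drawn with a negative formal charge on C4 and a positive one on O10. N1-C6 rises to a double bond, and N1 then has two neighbours, the methyl carbon and C6. C8-C6 drops to a single bond. C9-C8 rises to a double bond, and C9 then has two neighbours, C8 and O7. C4-O10 rises to a triple bond. By reaction energy is meant the difference between the separate, relaxed molecules of the two sides; the energies are electronic, in the gas phase; the geometries come from B3LYP-D3(BJ)/def2-SVP and stay the same at both levels. This step's reaction energy reads 38.9 kcal/mol at B3LYP/def2-SVP and 42.3 kcal/mol at B3LYP-D3(BJ)/def2-SVP; the shift is +3.4 kcal/mol. Within the class, over 226 counted steps, the shift has its median at +3.9 kcal/mol; +3.4 kcal/mol to +4.2 kcal/mol holds eight of ten; this step is among those counted and lies at the lower end of that span. With a further step of this class in hand, its reaction energy at B3LYP/def2-SVP plus 3.9 kcal/mol stands for the one at B3LYP-D3(BJ)/def2-SVP, usually to within 0.5 kcal/mol, as far as that span reaches from the median; what the margin covers is the shift's spread among the counted steps, not the error of either level. Worked on this step, 38.9 kcal/mol plus 3.9 kcal/mol makes 42.8 kcal/mol, where B3LYP-D3(BJ)/def2-SVP gives 42.3 kcal/mol, a gap of 0.5 kcal/mol, inside the margin.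

How often such an estimate holds was counted on some computed cases of the class; for further cases it may hold less often.

With the geometries unchanged, a better level, ωB97M-V/def2-TZVP, gives this step a reaction energy of +31.2 kcal/mol.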